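What can the drawings say before any number? The cyclopentyl member starts from `C[C:6]1=[CH:2][CH2:5][C:4](C2CCCC2)=[CH:1][CH2:11]1` and the trifluoromethoxy member from `C[C:6]1=[CH:2][CH2:5][C:4](OC(F)(F)F)=[CH:1][CH2:11]1`. Both rings carry a methyl group on C6, and the one change is the group on C4. C4 is joined to C5, which holds H5, while C11 across the ring holds H11. The varied group sits next to a carbon that loses a hydrogen, and its own carbon loses none. For the cyclopentyl member the step as drawn is `C[C:6]1=[CH:2][CH2:5][C:4](C2CCCC2)=[CH:1][CH2:11]1>>C[c:6]1[cH:2][cH:5][c:4](C2CCCC2)[cH:1][cH:11]1.[H][H]`. The trifluoromethoxy member ends as `C[c:6]1[cH:2][cH:5][c:4](OC(F)(F)F)[cH:1][cH:11]1`. The drawing fixes what must happen: H5-H11 forms, H5-C5 breaks and C11-H11 breaks.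

Can a group in that position reach the barrier at all? From the structures one would expect it to stay out of the event because it is not directly involved in the breaking bonds. The forecaster reasoned that the inductive pull and the lone-pair donation of the trifluoromethoxy group would largely cancel in a transition state with little charge separation. The forecaster expected both groups to act in parallel on the reactant and on the developing ring. The forecaster concluded that the two barriers would be essentially the same and that the gap would be too small to give a direction.

Barriers are counted from the minimum at the reactant end of the path; unless something else is named they are given in electronic energy, in the gas phase, at ωB97M-V/def2-TZVP//B3LYP-D3(BJ)/def2-SVP. The blind forecast that the two barriers would come out about the same does not hold: the barrier in electronic energy above the minimum at the reactant end of the path at ωB97M-V/def2-TZVP//B3LYP-D3(BJ)/def2-SVP in the gas phase for the trifluoromethoxy member, 53.2 kcal/mol, is higher than that for the cyclopentyl member, 50.0 kcal/mol. Concerning the size of the gap, the blind forecast of 0.5 kcal/mol for the gap between the two barriers in electronic energy above the minimum at the reactant end of the path at ωB97M-V/def2-TZVP//B3LYP-D3(BJ)/def2-SVP in the gas phase came out 2.7 kcal/mol too small. Set side by side, the barrier in electronic energy above the minimum at the reactant end of the path at ωB97M-V/def2-TZVP//B3LYP-D3(BJ)/def2-SVP in the gas phase of the trifluoromethoxy member lies 3.2 kcal/mol above that of the cyclopentyl member.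

Does anything at the transition state differ? C5 is the neighbour of the varied carbon, and the first thing to check is H5-C5 beside C11-H11. In the calculation, H5-C5 at the transition state of the cyclopentyl member, 1.51 Å, and C11-H11, 1.50 Å, are about the same. H5-C5 at the transition state of the trifluoromethoxy member, 1.51 Å, and C11-H11, 1.50 Å, are about the same.

Lengths alone leave open how far each bond has come. By bond order is meant the Wiberg bond order in the IAO basis, at B3LYP-D3(BJ)/def2-SVP. C11-H11 and H5-C5 are about equally far along at the transition state of the cyclopentyl member. H5-C5 and C11-H11 are about equally far along at the transition state of the trifluoromethoxy member. And where on the path does the saddle point lie? The transition state is central in both members.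

What of H5-H11, the bond that forms? Across the pair, the two members are about the same in the H5-H11 distance, the H5-C5 distance, the C11-H11 distance, the share of its change in bond order that H5-H11 has made, the share of its change in bond order that H5-C5 has made and the share of its change in bond order that C11-H11 has made, all at the transition state.

Where does each step end? The reaction energy in electronic energy between the minima at the two ends of the path at ωB97M-V/def2-TZVP//B3LYP-D3(BJ)/def2-SVP in the gas phase for the trifluoromethoxy member, 3.6 kcal/mol, is higher than that for the cyclopentyl member, 0.9 kcal/mol.

One question remains: how far do the barriers hang on the method? The cyclopentyl member has a barrier of 46.2 kcal/mol in electronic energy above the minimum at the reactant end of the path at B3LYP-D3(BJ)/def2-SVP in the gas phase for the cyclopentyl member. The trifluoromethoxy member has a barrier of 49.1 kcal/mol in electronic energy above the minimum at the reactant end of the path at B3LYP-D3(BJ)/def2-SVP in the gas phase for the trifluoromethoxy member.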